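Take the step as drawn, and look at which groups sit on and next to the reacting atoms: `N[N:2]1[C:7](=O)[CH2:3][C:6]1=O>>O=[C:7]=[CH2:3].N[N:2]=[C:6]=O`. A class here gathers steps in which the same bonds change; in this step a carbon-carbon bond breaks, a carbon-nitrogen bond breaks, a carbon-carbon single bond becomes a double bond and a carbon-nitrogen single bond becomes a double bond; its fellow members are steps that start from one molecule, from two public data sets, recomputed here. The sorting looks at the changing bonds and at which of them share an atom, at nothing beyond in the molecule; the members hold up to 9 non-hydrogen atoms.

What do you see on the left? You see one molecule, `N[N:2]1[C:7](=O)[CH2:3][C:6]1=O`, built on a four-membered ring of N2, C6, C3 and C7. What does each of those atoms carry? N2 is the ring nitrogen, and it bears an amino group outside the ring. C6 and C7 are carbonyl carbons, each with its own oxygen, and they flank N2 on both sides, which makes the ring nitrogen an imide nitrogen. C3 is a methylene carbon with two hydrogens, and it sits between the same two carbonyl carbons.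

Now, which bonds change? C3-C6 breaks and N2-C7 breaks: these are opposite edges of the ring, and they share no atom. What about the other two edges? C3-C7 rises to a double bond, and N2-C6 rises to a double bond.

And what stands on the right? You have two molecules in place of one. The first is ketene, `[CH2:3]=[C:7]=O`, where C7 now bears two double bonds, one to its oxygen and one to C3. The second is amino isocyanate, `N[N:2]=[C:6]=O`, where C6 likewise bears two double bonds, one to its oxygen and one to N2.

One level throughout, B3LYP-D3(BJ)/def2-SVP, geometries and harmonic frequencies included; 298.15 K, an ideal gas at 1 atm; in this class one molecule passes through the saddle point; each barrier is taken from the minimum at the reactant end of the path. From electronic to Gibbs free energy a barrier adds three changes: zero-point energy, thermal enthalpy, and entropy times minus the temperature. This step's barrier is 51.6 kcal/mol in electronic energy and 48.6 kcal/mol in free energy: a correction of -3.0 kcal/mol. The entropy term alone comes to -0.7 kcal/mol: a single molecule keeps its translation and nearly all its rotation on the way to the saddle point. 77 steps counted for the class: a median correction of -3.5 kcal/mol, four in five between -4.7 kcal/mol and -2.2 kcal/mol; this step's correction lies inside that range. An estimate for a further step of the class: its electronic barrier with 3.5 kcal/mol taken off, give or take 1.3 kcal/mol; at least four counted steps in five bear that out. Tried on this step: 51.6 kcal/mol with 3.5 kcal/mol taken off comes to 48.1 kcal/mol; the calculation gives 48.6 kcal/mol: 0.5 kcal/mol off, inside the margin.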